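The smaller molecule, `C[CH:5]=[N+:4]=[N-:2]`, is a chain of three reacting atoms. C5 bears a methyl group and a hydrogen, N4 in the middle carries the formal positive charge, and the terminal N2 the formal negative one. The other molecule, `CC(=O)C1=CC(=O)[CH:3]=[CH:7]C1=O`, is a six-membered carbon ring with two ring carbonyl groups and two ring double bonds. C3 and C7 make up the double bond whose carbons each bear a hydrogen, and each of them stands next to one of the ring carbonyl groups. The other ring double bond carries the acetyl group and takes no part.

Which bonds have to change to reach `CC(=O)C1=CC(=O)[C@H:3]2[C@@H:5](C)[N:4]=[N:2][C@H:7]2C1=O`? C5-C3 forms and N2-C7 forms, so the chain is tied to the ring at both of its ends. C5-N4 drops to a single bond, and C3-C7 drops to a single bond as well. The product holds a new five-membered ring joined to the old six-membered one along that bond.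

What shape does the passage have? At the saddle point the reacting atoms C5, N4, N2, C7 and C3 form a ring of five atoms. That saddle point and the minima on both sides of it were optimised at B3LYP-D3(BJ)/def2-SVP in the gas phase, and every other level named below is a single point on those structures.

How high is the barrier, and how does the number differ from one level to another? For everything from this point on, energies are given in electronic energy at B3LYP-D3(BJ)/def2-SVP in the gas phase, unless something else is named, and a barrier is counted from the separated molecules.

As for the height, with the saddle point and the minima on both sides kept as optimised at B3LYP-D3(BJ)/def2-SVP, the barrier in electronic energy above the separated molecules in the gas phase comes to 0.6 kcal/mol at B3LYP-D3(BJ)/def2-SVP, 2.3 kcal/mol at M06-2X/6-31G(d), 1.2 kcal/mol at PBE0-D3(BJ)/def2-TZVP, 4.2 kcal/mol at ωB97M-V/def2-TZVP, 3.7 kcal/mol at ωB97X-D/6-311+G(d,p) and 6.4 kcal/mol at ωB97X-D/def2-TZVP.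

What is released once both bonds are closed? At the geometry's own level the calculation gives a reaction energy in electronic energy between the separate, relaxed molecules of the two sides at B3LYP-D3(BJ)/def2-SVP in the gas phase that comes to -28.0 kcal/mol. The next level yields a reaction energy in electronic energy between the separate, relaxed molecules of the two sides at M06-2X/6-31G(d)//B3LYP-D3(BJ)/def2-SVP in the gas phase that comes to -36.7 kcal/mol. Then comes a reaction energy in electronic energy between the separate, relaxed molecules of the two sides at PBE0-D3(BJ)/def2-TZVP//B3LYP-D3(BJ)/def2-SVP in the gas phase that comes to -34.0 kcal/mol. The fourth level in the row has a reaction energy in electronic energy between the separate, relaxed molecules of the two sides at ωB97M-V/def2-TZVP//B3LYP-D3(BJ)/def2-SVP in the gas phase that comes to -35.2 kcal/mol. The two remaining levels share a name up to the basis set: one comes out with a reaction energy in electronic energy between the separate, relaxed molecules of the two sides at ωB97X-D/6-311+G(d,p)//B3LYP-D3(BJ)/def2-SVP in the gas phase that comes to -35.2 kcal/mol, the other with a reaction energy in electronic energy between the separate, relaxed molecules of the two sides at ωB97X-D/def2-TZVP//B3LYP-D3(BJ)/def2-SVP in the gas phase that comes to -32.1 kcal/mol.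

What are the shifts of the barrier against the geometry's own level, in the same order? Going from B3LYP-D3(BJ)/def2-SVP to M06-2X/6-31G(d)//B3LYP-D3(BJ)/def2-SVP, in electronic energy in the gas phase, raises the barrier, counted from the separated molecules, by 1.7 kcal/mol. Going from B3LYP-D3(BJ)/def2-SVP to PBE0-D3(BJ)/def2-TZVP//B3LYP-D3(BJ)/def2-SVP, in electronic energy in the gas phase, moves the barrier, counted from the separated molecules, by 0.6 kcal/mol, which counts as about the same. Going from B3LYP-D3(BJ)/def2-SVP to ωB97M-V/def2-TZVP//B3LYP-D3(BJ)/def2-SVP, in electronic energy in the gas phase, raises the barrier, counted from the separated molecules, by 3.6 kcal/mol. Going from B3LYP-D3(BJ)/def2-SVP to ωB97X-D/6-311+G(d,p)//B3LYP-D3(BJ)/def2-SVP, in electronic energy in the gas phase, raises the barrier, counted from the separated molecules, by 3.1 kcal/mol. Going from B3LYP-D3(BJ)/def2-SVP to ωB97X-D/def2-TZVP//B3LYP-D3(BJ)/def2-SVP, in electronic energy in the gas phase, raises the barrier, counted from the separated molecules, by 5.8 kcal/mol.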